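The question is which bonds change between the labelled atoms in the step `CC[S@:3](=O)[O:5][CH2:1][CH:4]=[C:8](C)C>>CC[S:3](=O)(=[O:5])[C:8](C)(C)[CH:4]=[CH2:1]`, and what barrier the calculation gives for it. In the reactant, S3 bears an ethyl group and a doubly bonded oxygen, and it is joined through O5 to the methylene carbon C1. C1 is attached to C4, which bears one hydrogen, and C4 is double-bonded to C8, which carries two methyl groups. The step drawn here, read from left to right, is a [2,3] rearrangement of an allyl sulfinate to an allyl sulfone. The C1-O5 bond breaks, and a new C8-S3 bond forms. O5-S3 rises to a double bond, C4-C1 rises to a double bond, and C8-C4 drops to a single bond. At the saddle point the reacting atoms S3, O5, C1, C4 and C8 form a ring of five atoms. In the product, S3 bears two doubly bonded oxygens, C8 is a quaternary carbon bonded to S3, and C1 is the methylene end of a terminal vinyl group. The sulfur is drawn with a defined configuration in the reactant, and in the product it has none. Counted from the reactant at its lowest located minimum: electronic energies, gas phase, geometries from B3LYP-D3(BJ)/def2-SVP throughout. This step's barrier reads 36.5 kcal/mol at M06-2X/def2-TZVP and 34.4 kcal/mol at ωB97M-V/def2-TZVP, a move by -2.1 kcal/mol. In its class 98 steps are computed alike, median move -1.5 kcal/mol; between -1.9 kcal/mol and -1.1 kcal/mol fall eight of ten moves: this step lies under the lower end of that span. For a next step computed alike expect the barrier at ωB97M-V/def2-TZVP within 0.4 kcal/mol of its barrier at M06-2X/def2-TZVP plus the class's median: eight of ten or more of the counted steps lay inside. With nothing added this step's barriers at M06-2X/def2-TZVP and at ωB97M-V/def2-TZVP lie 2.1 kcal/mol apart; the sum with the median is 35.0 kcal/mol, 0.6 kcal/mol the distance left: outside the allowance. The 98 steps counted include this step.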